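`C[C:1](C(=[OH+])/[CH:5]=[CH:7]/C)=[CH2:8]`

Let us start with the one new bond that has to be made, C8-C7, and put the whole step on the board: `C[C:1](C(=[OH+])/[CH:5]=[CH:7]/C)=[CH2:8]>>C[C+:1]1C(O)=[CH:5][C@H:7](C)[CH2:8]1`. Reading across the two sides, C8-C1 drops to a single bond. C5-C7 drops to a single bond as well. We see no bond marked as broken outright; the changes we have to follow are the new bond and these two double bonds.

As drawn, from left to right, this step is a Nazarov cyclisation.

Now we look at what sits on the reacting atoms. C8 is a methylene end with two hydrogens. C7 carries one hydrogen and a methyl group, C5 carries one hydrogen, and C1 carries a methyl group. C1 and C5 are both attached to the carbon that bears the oxygen, and on the left that oxygen holds the formal positive charge. C8 and C7 are joined through this chain, so the new bond closes a ring. The product as drawn holds a five-membered carbon ring. On the right the oxygen is a hydroxyl group, its carbon is doubly bonded to C5, and the formal positive charge stands on C1.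

That leaves us with some open questions, and before we take them up we fix our terms: bond orders are Wiberg bond orders in the IAO basis and charges are IAO charges, at B3LYP-D3(BJ)/def2-SVP. How close are the two carbons at the transition state? How much bond has been built there, and what has happened to the two double bonds? Where on the path does this point lie?

The optimised structure shows C8-C7 measuring 2.12 Å at the transition state, on the way to C8-C7 measuring 1.54 Å at the product end of the path. C8-C7 stands at 41% of its change in bond order at the transition state, and the calculation has C8-C7 with a bond order of 0.43. For the two drawn double bonds we read C8-C1 with a bond order of 1.43 and C5-C7 with a bond order of 1.34. This is a central transition state, and the path has a single stage.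

What about the charges on the two ends of the new bond, between the start and the saddle point? The calculation places -0.18 e on C8 at the reactant end of the path and -0.21 e on C8 at the transition state. At the other end we find 0.03 e on C7 at the reactant end of the path and 0.00 e on C7 at the transition state.

Now we can ask how high the step is, and where it ends. Energies are given in electronic energy at ωB97M-V/def2-TZVP//B3LYP-D3(BJ)/def2-SVP in the gas phase, unless something else is named, and a barrier is counted from the minimum at the reactant end of the path. The climb comes out as a barrier of 15.7 kcal/mol in electronic energy above the minimum at the reactant end of the path at ωB97M-V/def2-TZVP//B3LYP-D3(BJ)/def2-SVP in the gas phase. The step closes with a -7.6 kcal/mol reaction energy in electronic energy between the minima at the two ends of the path at ωB97M-V/def2-TZVP//B3LYP-D3(BJ)/def2-SVP in the gas phase.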